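`COC[C:5]1=[C:2](F)[C:4](=[O:3])[C:7](=[O:6])[O:10]1`

I start at the ring. It has five atoms: C5, C2, C4, C7 and O10. C7 carries the carbonyl oxygen O6 and sits between the ring oxygen O10 and C4. C4 carries its own carbonyl oxygen, O3. Fluorine sits on C2, and a methoxymethyl group sits on C5. C2 and C5 share the ring's double bond.

Now the step as drawn: `COC[C:5]1=[C:2](F)[C:4](=[O:3])[C:7](=[O:6])[O:10]1>>COC[C:5]([C:2](F)=[C:4]=[O:3])=[O:10].[C-:7]#[O+:6]`.

I read the changes off the two sides. O10-C7 breaks. C7-C4 breaks. That frees C7 with O6 and opens the ring. O10-C5 rises to a double bond, C2-C5 drops to a single bond, C4-C2 rises to a double bond, and C7-O6 rises to a triple bond. The fluorine stays on C2, and the methoxymethyl group stays on C5.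

The step drawn here, read from left to right, is a loss of carbon monoxide from a furan-2,3-dione to an alpha-oxoketene.

The saddle point and the minima on both sides were optimised at B3LYP-D3(BJ)/def2-SVP. Every other level here is a single point on those geometries. I have three questions. What does each other level do to the barrier? How high is that barrier at each level? What reaction energy belongs to each level?

The setting, unless another is named: electronic energy, B3LYP-D3(BJ)/def2-SVP, the gas phase, with a barrier measured from the reactant at its lowest located minimum.

I begin with the dispersion term alone. At B3LYP-D3(BJ)/def2-SVP, in electronic energy, the D3(BJ) dispersion term moves the barrier, counted from the reactant at its lowest located minimum, by 0.4 kcal/mol: the two values count as about the same. Next I go to the two remaining levels, one basis set at a time. Set against B3LYP-D3(BJ)/def2-SVP, ωB97X-D/6-311+G(d,p)//B3LYP-D3(BJ)/def2-SVP moves the barrier, counted from the reactant at its lowest located minimum, by 0.8 kcal/mol: the two values count as about the same; both barriers are in electronic energy in the gas phase. For the other basis set, set against B3LYP-D3(BJ)/def2-SVP, ωB97X-D/def2-TZVP//B3LYP-D3(BJ)/def2-SVP raises the barrier, counted from the reactant at its lowest located minimum, by 1.9 kcal/mol; both barriers are in electronic energy in the gas phase.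

I have the shifts, so I turn to the heights. How high is the saddle point at each level? The barrier in electronic energy above the reactant at its lowest located minimum in the gas phase, always with the saddle point and the minima on both sides as optimised at B3LYP-D3(BJ)/def2-SVP, comes to 29.6 kcal/mol at B3LYP-D3(BJ)/def2-SVP, 30.0 kcal/mol at B3LYP/def2-SVP, 30.4 kcal/mol at ωB97X-D/6-311+G(d,p) and 31.5 kcal/mol at ωB97X-D/def2-TZVP.

Now the two ends of the step, with the products apart from each other. I keep the same order of levels. At the geometry's own level, the calculation gives a reaction energy of 23.0 kcal/mol at B3LYP-D3(BJ)/def2-SVP in the gas phase, in electronic energy, between the separate, relaxed molecules of the two sides. Next in line stands a reaction energy of 20.9 kcal/mol at B3LYP/def2-SVP//B3LYP-D3(BJ)/def2-SVP in the gas phase, in electronic energy, between the separate, relaxed molecules of the two sides. Then comes a reaction energy of 17.8 kcal/mol at ωB97X-D/6-311+G(d,p)//B3LYP-D3(BJ)/def2-SVP in the gas phase, in electronic energy, between the separate, relaxed molecules of the two sides. The final value is a reaction energy of 19.3 kcal/mol at ωB97X-D/def2-TZVP//B3LYP-D3(BJ)/def2-SVP in the gas phase, in electronic energy, between the separate, relaxed molecules of the two sides.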